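How high is the barrier of this step, and what does that number depend on?

Let us take it slowly, starting with the drawing: `N#C[C:4]1=[C:6](Cl)[C@H:2]2O[C@@H:9]1[CH:5]=[CH:1]2>>N#C[C:4]#[C:6]Cl.o1[cH:2][cH:1][cH:5][cH:9]1`. On C4 sits the cyano group, and on C6 the chlorine; C4 and C6 are joined by a double bond. C2 and C9 are the bridgeheads. Each is bonded to the bridging oxygen, C2 also to C6 and C9 also to C4. C1 and C5 carry the other double bond of the frame, with C1 attached to C2 and C5 attached to C9.

As drawn, from left to right, this step is a retro-Diels-Alder loss of an alkyne from a 7-oxanorbornadiene to a furan.

Two bonds must break, C2-C6 and C9-C4. C4-C6 is drawn double on the left and triple on the right. Inside the ring, C1-C5 drops to a single bond, and C2-C1 and C5-C9 each rise to a double bond.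

What might one expect from the structures alone? The forecaster reasoned that the furan ring would regain a stabilisation absent from the bicyclic reactant. The forecaster thought that the cyano group and the chlorine should lower the barrier somewhat, and that the regained ring should lower it too. It reasoned that the two broken sigma bonds should outweigh what the ring regains, so the step should end uphill in electronic energy.

Before we count, unless the sentence names something else, read every energy as electronic energy at ωB97M-V/def2-TZVP on geometries from B3LYP-D3(BJ)/def2-SVP in the gas phase and every barrier as measured from the reactant at its lowest located minimum. For the bare electronic energy, the calculation finds a barrier that comes to 43.6 kcal/mol in electronic energy above the reactant at its lowest located minimum at ωB97M-V/def2-TZVP//B3LYP-D3(BJ)/def2-SVP in the gas phase. The blind forecast of 28.0 kcal/mol for the barrier in electronic energy above the reactant at its lowest located minimum at ωB97M-V/def2-TZVP//B3LYP-D3(BJ)/def2-SVP in the gas phase proved 15.6 kcal/mol too low.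

All the numbers that follow belong to one and the same saddle point, and we can walk through the kinds of energy one at a time. The first stop is a barrier that comes to 41.4 kcal/mol in electronic energy with zero-point energy above the reactant at its lowest located minimum at ωB97M-V/def2-TZVP//B3LYP-D3(BJ)/def2-SVP in the gas phase. Next comes a barrier that comes to 42.0 kcal/mol in enthalpy above the reactant at its lowest located minimum at ωB97M-V/def2-TZVP//B3LYP-D3(BJ)/def2-SVP in the gas phase. The step after that brings a barrier that comes to 40.3 kcal/mol in free energy (harmonic, 1 atm) above the reactant at its lowest located minimum at ωB97M-V/def2-TZVP//B3LYP-D3(BJ)/def2-SVP in the gas phase. A separate treatment of the low modes yields a barrier that comes to 40.6 kcal/mol in free energy (low modes after Grimme, 1 atm) above the reactant at its lowest located minimum at ωB97M-V/def2-TZVP//B3LYP-D3(BJ)/def2-SVP in the gas phase.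

The standard state fixes the reference to which a free energy refers: for a dissolved species, a fixed molar concentration. With the molar reference stands a barrier that comes to 40.3 kcal/mol in free energy (harmonic, 1 M) above the reactant at its lowest located minimum at ωB97M-V/def2-TZVP//B3LYP-D3(BJ)/def2-SVP in the gas phase. The low-mode version of it is a barrier that comes to 40.6 kcal/mol in free energy (low modes after Grimme, 1 M) above the reactant at its lowest located minimum at ωB97M-V/def2-TZVP//B3LYP-D3(BJ)/def2-SVP in the gas phase.

Now for the starting point of the count. The path has a zero of its own, with a barrier that comes to 43.6 kcal/mol in electronic energy above the minimum at the reactant end of the path at ωB97M-V/def2-TZVP//B3LYP-D3(BJ)/def2-SVP in the gas phase.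

Last, we turn to where the step leads. The path ends with a reaction energy that comes to 19.6 kcal/mol in electronic energy between the minima at the two ends of the path at ωB97M-V/def2-TZVP//B3LYP-D3(BJ)/def2-SVP in the gas phase. The smaller basis has a reaction energy that comes to 13.4 kcal/mol in electronic energy between the minima at the two ends of the path at B3LYP-D3(BJ)/def2-SVP in the gas phase. The separated products give a reaction energy that comes to 23.2 kcal/mol in electronic energy between the separate, relaxed molecules of the two sides at ωB97M-V/def2-TZVP//B3LYP-D3(BJ)/def2-SVP in the gas phase. The blind forecast of 8.0 kcal/mol for the reaction energy in electronic energy between the separate, relaxed molecules of the two sides at ωB97M-V/def2-TZVP//B3LYP-D3(BJ)/def2-SVP in the gas phase proved 15.2 kcal/mol too low.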